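How far does the barrier of this step depend on the kind of calculation, and what do I allow for on the next step of its class?

Take the drawing first: `O=[C:7]=[CH:8]Br.COC(C[CH:1]=[O:6])OC>>COC(C[C@@H:1]1[C@@H:8](Br)[C:7](=O)[O:6]1)OC`. One molecule, `O=[C:7]=[CH:8]Br`, is a ketene: C7 stands between an oxygen and C8, doubly bonded to both, and C8 bears a bromine atom and one hydrogen. The other molecule, `COC(C[CH:1]=[O:6])OC`, is an aldehyde: C1 is doubly bonded to O6 and carries one hydrogen and a methylene group, and that methylene group leads on to a carbon with two methoxy groups and a hydrogen. As drawn, from left to right, this step is a [2+2] cycloaddition of a ketene with a carbonyl compound to a beta-lactone.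

Now follow the labelled atoms. Four bonds change among them. C8, the carbon with the bromine, meets C1, the aldehyde carbon, and the new bond C8-C1 forms. O6, the aldehyde oxygen, meets C7, the central ketene carbon, and the new bond C7-O6 forms. C8-C7 drops to a single bond, and C1-O6 drops to a single bond. The double bond from C7 to its own oxygen stays as drawn.

What is new in `COC(C[C@H:1]1[O:6][C:7](=O)[C@@H:8]1Br)OC` is a four-membered ring of C1, C8, C7 and O6. In that ring C7 carries the carbonyl oxygen, C8 carries the bromine and a hydrogen, and C1 carries a hydrogen and the side chain with the two methoxy groups. C1 and C8 are both drawn as stereocentres.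

Both barriers are electronic energies in the gas phase, counted from the separated molecules, on geometries from B3LYP-D3(BJ)/def2-SVP. From M06-2X/def2-TZVP to ωB97M-V/def2-TZVP this step's barrier goes from 17.6 kcal/mol to 16.3 kcal/mol: by -1.3 kcal/mol. That move has a median of -0.9 kcal/mol in its class (357 steps computed alike) and runs from -1.3 kcal/mol to 0.0 kcal/mol in eight of ten: this step lies at the lower edge of that span. For a next step of this class computed alike: add the class's median to the barrier at M06-2X/def2-TZVP and allow for 0.9 kcal/mol: so near the sum came to the barrier at ωB97M-V/def2-TZVP in eight of ten or more of these steps. For this step too the sum came within the allowance: 16.7 kcal/mol, 0.4 kcal/mol from its barrier at ωB97M-V/def2-TZVP.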